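Question: how far apart do two levels of theory place the barrier of this step, where does that gap stand among the steps of its class, and what allowance does it give for a next step of the class?

In the reactant `CN(C)C(=O)[C@@:6](C)([O:5][C:7](C)=[O:4])[CH3:9]`, C6 bears four groups and no hydrogen: the oxygen O5, the methyl carbon C9, a second methyl group, and the carbonyl carbon of a dimethylamide group. The nitrogen of that amide group carries two methyl groups of its own. O5 is joined to C7, the carbonyl carbon of an acetate group, and C7 also carries a methyl group and the carbonyl oxygen O4. H9 is one of the three hydrogens on C9, and C9 is the direct neighbour of C6. The reactant as drawn holds no ring.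

The step as drawn is `CN(C)C(=O)[C@@:6](C)([O:5][C:7](C)=[O:4])[CH3:9]>>C[C:7]([OH:4])=[O:5].CN(C)C(=O)[C:6](C)=[CH2:9]`. The step drawn here, read from left to right, is an ester pyrolysis (syn elimination of an acid from a carboxylic or carbonic ester).

One molecule gives two. H9-C9 breaks, C6-O5 breaks, and H9-O4 forms. C9-C6 rises to a double bond. O5-C7 rises to a double bond, and C7-O4 drops to a single bond. At the saddle point the reacting atoms H9, C9, C6, O5, C7 and O4 form a ring of six atoms. The dimethylamide group, the second methyl group on C6 and the methyl group on C7 keep all their bonds.

The products are acetic acid `C[C:7](=[O:5])[OH:4]`, with a hydroxyl group at O4, and the amide `[CH2:9]=[C:6](C)C(=O)N(C)C`, in which C9 is a methylene end and C6 bears no oxygen.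

The geometries come from B3LYP-D3(BJ)/def2-SVP; the barriers, electronic energies in the gas phase, count from the reactant at its lowest located minimum. This step's barrier reads 48.8 kcal/mol at M06-2X/def2-TZVP and 46.4 kcal/mol at ωB97M-V/def2-TZVP, a move by -2.4 kcal/mol. Over 95 steps of the class, computed alike, that change has a median of -2.4 kcal/mol; its middle eight tenths run from -2.8 kcal/mol to -1.7 kcal/mol: this step lies inside that span. A next step of this class computed alike: its barrier at M06-2X/def2-TZVP plus the class's median, give or take 0.7 kcal/mol, is what to expect at ωB97M-V/def2-TZVP: it held in eight of ten or more of these steps. On this step itself 48.8 kcal/mol with the median added gives 46.4 kcal/mol, 0.0 kcal/mol from the 46.4 kcal/mol at ωB97M-V/def2-TZVP: within that allowance; without the median added the miss is 2.4 kcal/mol; this step is one of the 95 steps counted.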